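`C/[CH:3]=[CH:9]/[CH:4]=[CH2:5].C[C:8](C=O)=[CH2:2]`

Let us look first at what sits on the reacting atoms. C3 carries a methyl group, C8 carries a methyl group and a formyl group, and C5 and C2 are bare methylene ends. Here is the step as we draw it on the board: `C/[CH:3]=[CH:9]/[CH:4]=[CH2:5].C[C:8](C=O)=[CH2:2]>>C[C@@H:3]1[CH:9]=[CH:4][CH2:5][CH2:2][C@@:8]1(C)C=O`. The step drawn here, read from left to right, is a Diels-Alder reaction. Two bonds form, C5-C2 and C3-C8, and the product has a ring of six atoms. C4-C9 rises to a double bond, while C5-C4, C9-C3 and C2-C8 each drop to a single bond. The path we are following is exo, with the carbonyl of the formyl group s-cis to the reacting C2-C8 double bond.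

Before any calculation, what might we say? The forecaster judged the dienophile moderately activated. It reasoned that the methyl on C3 beside the quaternary C8 would make this pairing demanding. It assumed that the functional would give somewhat higher barriers than the geometry method. The forecaster reasoned that trading two pi bonds for two sigma bonds should release energy. It expected the methyl on C3 next to the quaternary C8 to erode some of that release.

Now we need an energy scale. Here the level is ωB97M-V/def2-TZVP//B3LYP-D3(BJ)/def2-SVP in the gas phase, energies are told in electronic energy and a barrier is measured from the separated molecules, save where something else is named. For the climb to the saddle point, the calculation gives a 19.9 kcal/mol barrier in electronic energy above the separated molecules at ωB97M-V/def2-TZVP//B3LYP-D3(BJ)/def2-SVP in the gas phase. The blind forecast of 19.0 kcal/mol for the barrier in electronic energy above the separated molecules at ωB97M-V/def2-TZVP//B3LYP-D3(BJ)/def2-SVP in the gas phase came out 0.9 kcal/mol too low, which counts as a hit.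

Let us walk along the kinds of energy from there. Next on our ladder comes a 21.8 kcal/mol barrier in electronic energy with zero-point energy above the separated molecules at ωB97M-V/def2-TZVP//B3LYP-D3(BJ)/def2-SVP in the gas phase. One step on, we write down a 21.0 kcal/mol barrier in enthalpy above the separated molecules at ωB97M-V/def2-TZVP//B3LYP-D3(BJ)/def2-SVP in the gas phase. The following rung is a 34.6 kcal/mol barrier in free energy (harmonic, 1 atm) above the separated molecules at ωB97M-V/def2-TZVP//B3LYP-D3(BJ)/def2-SVP in the gas phase. With the other standard state, the board shows a 32.7 kcal/mol barrier in free energy (harmonic, 1 M) above the separated molecules at ωB97M-V/def2-TZVP//B3LYP-D3(BJ)/def2-SVP in the gas phase.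

The treatment of low modes after Grimme places each vibration's entropy between that of a harmonic oscillator and that of a free rotor, closer to the rotor the softer the vibration, while zero-point energy and enthalpy stay harmonic. That treatment brings us to a 35.2 kcal/mol barrier in free energy (low modes after Grimme, 1 atm) above the separated molecules at ωB97M-V/def2-TZVP//B3LYP-D3(BJ)/def2-SVP in the gas phase. Its partner for the other standard state is a 33.3 kcal/mol barrier in free energy (low modes after Grimme, 1 M) above the separated molecules at ωB97M-V/def2-TZVP//B3LYP-D3(BJ)/def2-SVP in the gas phase.

Now we turn to the method. Keeping the structures of the saddle point and of the minima on both sides as B3LYP-D3(BJ)/def2-SVP gave them, the barrier in electronic energy above the separated molecules in the gas phase is 12.2 kcal/mol at B3LYP-D3(BJ)/def2-SVP, 15.0 kcal/mol at M06-2X/6-31G(d), 13.2 kcal/mol at PBE0-D3(BJ)/def2-TZVP and 19.9 kcal/mol at ωB97M-V/def2-TZVP. Taking the first of the other methods, set against B3LYP-D3(BJ)/def2-SVP, M06-2X/6-31G(d)//B3LYP-D3(BJ)/def2-SVP raises the barrier, counted from the separated molecules, by 2.8 kcal/mol; both barriers are in electronic energy in the gas phase. For the next one, set against B3LYP-D3(BJ)/def2-SVP, PBE0-D3(BJ)/def2-TZVP//B3LYP-D3(BJ)/def2-SVP moves the barrier, counted from the separated molecules, by 1.0 kcal/mol: the two values count as about the same; both barriers are in electronic energy in the gas phase.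

Where does the step lead? The path closes with a -31.4 kcal/mol reaction energy in electronic energy between the minima at the two ends of the path at B3LYP-D3(BJ)/def2-SVP in the gas phase. We also note a -35.8 kcal/mol reaction energy in electronic energy between the minima at the two ends of the path at ωB97M-V/def2-TZVP//B3LYP-D3(BJ)/def2-SVP in the gas phase. The board finally gets a -40.6 kcal/mol reaction energy in electronic energy between the separate, relaxed molecules of the two sides at ωB97M-V/def2-TZVP//B3LYP-D3(BJ)/def2-SVP in the gas phase. The blind forecast of -36.0 kcal/mol for the reaction energy in electronic energy between the separate, relaxed molecules of the two sides at ωB97M-V/def2-TZVP//B3LYP-D3(BJ)/def2-SVP in the gas phase came out 4.6 kcal/mol too high.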